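Question: starting from `[H]/N=[CH:3]/[CH:5](N)[C:6](=O)[OH:2]`, how does the fragmentation `[H]/N=[CH:3]/[CH:5](N)[C:6](=O)[OH:2]>>N[CH:5]=[C:6]=O.[H]/N=[CH:3]/[OH:2]` run along its path, where does its transition state lie, and how high is its barrier?

The drawn structures give the starting point. C5 is the central carbon of the reactant. It carries an amino group, the imine carbon C3 and the carboxyl carbon C6. C3 is doubly bonded to a nitrogen that bears one hydrogen. C6 carries a carbonyl oxygen and the hydroxyl oxygen O2. The products are `N[CH:5]=[C:6]=O` and `[H]/N=[CH:3]/[OH:2]`. To reach them, C3-O2 forms, C5-C3 breaks and C6-O2 breaks, while C5-C6 rises to a double bond. The atoms O2, C6, C5 and C3 make up a ring of four atoms at the transition state, and the hydrogen on O2 stays where it is.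

What would one expect from the structures alone? The forecaster reasoned that a ring of four atoms allows poor orbital overlap and that two strong bonds have to be paid for at once. It reasoned that the imine nitrogen would make C3 electrophilic and so invite the hydroxyl oxygen in, and that the amino group would give some help as C5-C3 loosens. The forecaster judged the formation of a cumulene to be strongly uphill, so it expected a very high barrier and a late transition state that would already look like the products. On the sequence, the forecaster argued that O2 would have to reach C3 before it could be spared from C6. It expected C6-O2 to let go only once the new carbon-oxygen bond was largely made, beyond the crest. From that separation the forecaster inferred that the path would run in two stages through its single transition state.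

Now the path itself, with two conventions set down beforehand. For the energies, what follows is electronic energy at B3LYP-D3(BJ)/def2-SVP in the gas phase wherever nothing else is named, with each barrier counted from the minimum at the reactant end of the path. For the bonds, by bond order is meant the Wiberg bond order in the IAO basis, by charge the IAO charge.

The place to look is the top of the profile, where all three forming or breaking bonds of the ring can be read side by side. The calculation gives this: 58% into the stretch of the path in which the bonds change, the electronic energy at B3LYP-D3(BJ)/def2-SVP in the gas phase stands at 80.5 kcal/mol above the minimum at the reactant end of the path; C3-O2 is 1.50 Å long (bond order 0.79), C5-C3 is 1.70 Å long (0.69), C6-O2 is 2.15 Å long (0.19). The forecast that C6-O2 would let go only beyond the crest does not hold: that bond is already largely broken here. The climb to this point amounts to a barrier of 80.5 kcal/mol in electronic energy above the minimum at the reactant end of the path at B3LYP-D3(BJ)/def2-SVP in the gas phase. A second functional on the same geometry gives a barrier of 80.4 kcal/mol in electronic energy above the minimum at the reactant end of the path at ωB97M-V/def2-TZVP//B3LYP-D3(BJ)/def2-SVP in the gas phase. On the height, the blind forecast of 55.0 kcal/mol for the barrier in electronic energy above the minimum at the reactant end of the path at B3LYP-D3(BJ)/def2-SVP in the gas phase came out 25.5 kcal/mol too low. On the position of the crest, the blind forecast that the transition state would be late does not hold: judged by how far the bond changes have come, the transition state is central.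

Do the bonds change one after the other? For the carbon-carbon bond against the new carbon-oxygen bond, the calculation finds that along the path C5-C3 lags behind C3-O2. Against the old carbon-oxygen bond, likewise, along the path C5-C3 lags behind C6-O2. On the two bonds to O2, the blind forecast that C3-O2 would change before C6-O2 along the path has the numbers leaning against it: the bond orders at the transition state put C6-O2 ahead, though not by enough on every measure for a firm call. On the course of the path as a whole, the forecast that the path would run in two stages does not hold: the path runs in one stage.

What remains is the product end, where the question is how the two fragments stand to each other across the former ring. The calculation gives the answer: 98% into the stretch of the path in which the bonds change, the electronic energy at B3LYP-D3(BJ)/def2-SVP in the gas phase stands at 50.2 kcal/mol above the minimum at the reactant end of the path; C3-O2 is 1.35 Å long (bond order 1.08), C5-C3 is 2.41 Å long (0.06), C6-O2 is 2.59 Å long (0.01).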